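How high is the barrier of `Br[C:7]#[N+:8][O-:6].C/[CH:4]=[CH:1]\c1ccccc1Cl>>C[C@H:4]1[C:7](Br)=[N:8][O:6][C@H:1]1c1ccccc1Cl`, and what number does each level of theory give for it on the same optimised structures?

Two new bonds have to be made: C7-C4 and O6-C1. C7 carries the bromine and is joined to N8, and N8 is joined to O6. C4 carries the methyl group, and C1 carries the chlorophenyl ring. No bond is broken outright. C4-C1 drops to a single bond, and C7-N8, drawn triple on the left, is drawn double on the right. In the product, C4, C7, N8, O6 and C1 make a ring of five atoms.

As drawn, from left to right, this step is a 1,3-dipolar cycloaddition of a nitrile oxide to an alkene.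

At the saddle point the reacting atoms form a ring of five atoms. That saddle point and the minima on both sides were optimised at B3LYP-D3(BJ)/def2-SVP in the gas phase, and every other level is a single point on those structures. What barrier does each level give? What reaction energy? How large is each shift against the level of the optimisation, and which way does it run?

Here the level is B3LYP-D3(BJ)/def2-SVP in the gas phase, energies are told in electronic energy and a barrier is measured from the separated molecules, save where something else is named. The optimised structures give a barrier of 5.9 kcal/mol in electronic energy above the separated molecules at B3LYP-D3(BJ)/def2-SVP in the gas phase.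

Three of the single points share one basis set. The first of these gives a barrier of 11.2 kcal/mol in electronic energy above the separated molecules at B3LYP/6-31G(d)//B3LYP-D3(BJ)/def2-SVP in the gas phase. The second yields a barrier of 3.4 kcal/mol in electronic energy above the separated molecules at B3LYP-D3(BJ)/6-31G(d)//B3LYP-D3(BJ)/def2-SVP in the gas phase. The third comes to a barrier of 10.6 kcal/mol in electronic energy above the separated molecules at M06-2X/6-31G(d)//B3LYP-D3(BJ)/def2-SVP in the gas phase. Two further single points use other basis sets. One of them returns a barrier of 14.9 kcal/mol in electronic energy above the separated molecules at M06-2X/def2-TZVP//B3LYP-D3(BJ)/def2-SVP in the gas phase. The last stands at a barrier of 11.1 kcal/mol in electronic energy above the separated molecules at ωB97X-D/def2-SVP//B3LYP-D3(BJ)/def2-SVP in the gas phase.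

Now the two ends of the step, the separated reactants and the product, taken in the same sequence. The optimised structures give a reaction energy that comes to -51.9 kcal/mol in electronic energy between the separate, relaxed molecules of the two sides at B3LYP-D3(BJ)/def2-SVP in the gas phase. The first single point yields a reaction energy that comes to -48.5 kcal/mol in electronic energy between the separate, relaxed molecules of the two sides at B3LYP/6-31G(d)//B3LYP-D3(BJ)/def2-SVP in the gas phase. The second returns a reaction energy that comes to -56.7 kcal/mol in electronic energy between the separate, relaxed molecules of the two sides at B3LYP-D3(BJ)/6-31G(d)//B3LYP-D3(BJ)/def2-SVP in the gas phase. The third brings a reaction energy that comes to -63.1 kcal/mol in electronic energy between the separate, relaxed molecules of the two sides at M06-2X/6-31G(d)//B3LYP-D3(BJ)/def2-SVP in the gas phase. The fourth gives a reaction energy that comes to -54.8 kcal/mol in electronic energy between the separate, relaxed molecules of the two sides at M06-2X/def2-TZVP//B3LYP-D3(BJ)/def2-SVP in the gas phase. The fifth has a reaction energy that comes to -57.6 kcal/mol in electronic energy between the separate, relaxed molecules of the two sides at ωB97X-D/def2-SVP//B3LYP-D3(BJ)/def2-SVP in the gas phase.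

That leaves the shifts of the barrier, again in the same sequence. For the first single point, with B3LYP-D3(BJ)/def2-SVP as the reference, B3LYP/6-31G(d)//B3LYP-D3(BJ)/def2-SVP gives a barrier, counted from the separated molecules, that is 5.3 kcal/mol higher, in electronic energy in the gas phase. For the second, with B3LYP-D3(BJ)/def2-SVP as the reference, B3LYP-D3(BJ)/6-31G(d)//B3LYP-D3(BJ)/def2-SVP gives a barrier, counted from the separated molecules, that is 2.5 kcal/mol lower, in electronic energy in the gas phase. For the third, with B3LYP-D3(BJ)/def2-SVP as the reference, M06-2X/6-31G(d)//B3LYP-D3(BJ)/def2-SVP gives a barrier, counted from the separated molecules, that is 4.7 kcal/mol higher, in electronic energy in the gas phase. For the fourth, with B3LYP-D3(BJ)/def2-SVP as the reference, M06-2X/def2-TZVP//B3LYP-D3(BJ)/def2-SVP gives a barrier, counted from the separated molecules, that is 9.0 kcal/mol higher, in electronic energy in the gas phase. For the fifth, with B3LYP-D3(BJ)/def2-SVP as the reference, ωB97X-D/def2-SVP//B3LYP-D3(BJ)/def2-SVP gives a barrier, counted from the separated molecules, that is 5.2 kcal/mol higher, in electronic energy in the gas phase.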